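`CCC(=O)c1cccc[c:4]1[O:7]/[C:2](C)=[N:1]/C>>CCC(=O)c1cccc[c:4]1[N:1](C)[C:2](C)=[O:7]`

`Cc1cccc[c:4]1[O:7]/[C:2](C)=[N:1]/C>>Cc1cccc[c:4]1[N:1](C)[C:2](C)=[O:7]`

The two reactions shown share their class: either one, taken from left to right as drawn, is a Chapman rearrangement.

The single change between the two structures is one group on the benzene ring: the propanoyl member carries a propanoyl group where the methyl member carries a methyl group. On the left-hand side of the propanoyl member stands an aryl imidate: ring carbon C4 bears O7, O7 is bonded to C2, and C2 bears a methyl group and is joined by a double bond to N1, which carries a methyl group of its own. On its right-hand side stands a tertiary amide: C4 bears N1, N1 carries its methyl group and C2, and C2 bears its methyl group and O7 as a carbonyl oxygen. The methyl member has the corresponding imidate on the left-hand side and the corresponding amide on the right-hand side. In both members the right-hand side has the C4-N1 bond, which the left-hand side lacks, and the C4-O7 bond is gone. O7-C2 rises to a double bond, and C2-N1 drops to a single bond. The varied group sits on the ring carbon next to C4 on each side of each reaction, bound through its carbonyl carbon in the propanoyl member and through its one carbon in the methyl member. That ring carbon lies one bond from C4, two bonds from O7 on the left-hand side and two bonds from N1 on the right-hand side.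

The four numbers rest on the structures optimised in the gas phase; neither the kind of energy nor the level changes: each number is an electronic reaction energy at B3LYP-D3(BJ)/def2-SVP; both reaction energies are defined alike: the difference between the reactant and the product, each at its lowest located minimum, with the left-hand side subtracted; a difference of 1.0 kcal/mol or less is too close to call; above that, the lower reaction energy is the more negative or less positive one.

In the gas phase the propanoyl member shows a reaction energy of -19.5 kcal/mol, the methyl member one of -20.8 kcal/mol: a difference of 1.3 kcal/mol, and the methyl member lies lower.

In a conductor-like polarizable continuum model of acetonitrile, -20.7 kcal/mol is computed as the reaction energy of the propanoyl member, -22.0 kcal/mol as that of the methyl member; the two differ by 1.3 kcal/mol, with the methyl member the lower.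

The difference, the methyl member's reaction energy less the propanoyl member's, is what a formal exchange would cost or give: the methyl member's reaction forwards together with the propanoyl member's backwards.

The propanoyl member's reaction energy shifts by -1.2 kcal/mol between the gas phase and the conductor-like model of acetonitrile; the methyl member's shifts by -1.2 kcal/mol: the difference stays at -1.3 kcal/mol, the same to the tenth.

For 178 pairs from 132 reactions of the class, a reaction energy shifts by 1.3 kcal/mol in the median, a difference by 0.3 kcal/mol (sizes only); eight in ten differences change by 0.9 kcal/mol at most; of 67 pairs with a lower member in the gas phase, that member is still the lower in the conductor-like model of acetonitrile in 47, the other one in 1, and the call is too close in 19; that count includes this pair.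

If a further pair from the class is to be judged, take the difference in the conductor-like model of acetonitrile to be its value in the gas phase: within 0.9 kcal/mol of that value eight times out of ten; the lower member stays the lower in 47 of 67 pairs that can be ranked; one reaction energy alone shifts by 1.3 kcal/mol in the median, at least double the 0.3 kcal/mol of a difference; the 0.9 kcal/mol reflects how the differences scatter, not how accurate the continuum model is.

In this pair the difference is the same to the tenth at both settings, within the rule's 0.9 kcal/mol; in the gas phase as in the conductor-like model of acetonitrile, the lower reaction energy belongs to the methyl member.

How often such an estimate holds was counted on some computed cases of the class; for further cases it may hold less often.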